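`C[CH:8]1[O:7][CH2:6][NH:9]1`

Two bonds have to break: C8-N9 and C6-O7. No new bond forms. The starting molecule is `C[CH:8]1[O:7][CH2:6][NH:9]1`, a ring of four atoms as drawn, in which O7 joins C8 to C6 and N9 joins the same two carbons on the other side. C8 carries a methyl group, C6 is a methylene carbon, and N9 bears one hydrogen.

What remains when those two bonds are gone? C8 stays with O7 and C6 stays with N9. C8-O7 rises to a double bond, and C6-N9 rises to a double bond as well. The ring comes apart into two molecules, `CC=O` and `C=N`. The whole step reads `C[CH:8]1[O:7][CH2:6][NH:9]1>>C[CH:8]=[O:7].[NH:9]=[CH2:6]`.

What shape does the saddle point have? The reacting atoms C8, O7, C6 and N9 form a ring of four atoms there. The saddle point and the minima on both sides of it were optimised at B3LYP-D3(BJ)/def2-SVP in the gas phase, and each other level is a single point on those structures.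

How high is the barrier, and how far does the number move when the level changes? A convention is needed beforehand: what follows is electronic energy at B3LYP-D3(BJ)/def2-SVP in the gas phase wherever nothing else is named, with each barrier counted from the minimum at the reactant end of the path.

What do the three levels give for the climb? According to the calculation, keeping the structures of the saddle point and of the minima on both sides as B3LYP-D3(BJ)/def2-SVP gave them, the barrier in electronic energy above the minimum at the reactant end of the path in the gas phase is 42.5 kcal/mol at B3LYP-D3(BJ)/def2-SVP, 42.8 kcal/mol at B3LYP/def2-SVP and 48.5 kcal/mol at M06-2X/def2-TZVP.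

Where does the far end of the path lie? At the geometry's own level the step has a -4.0 kcal/mol reaction energy in electronic energy between the minima at the two ends of the path at B3LYP-D3(BJ)/def2-SVP in the gas phase. The next level yields a -4.6 kcal/mol reaction energy in electronic energy between the minima at the two ends of the path at B3LYP/def2-SVP//B3LYP-D3(BJ)/def2-SVP in the gas phase. The third one finds a -0.8 kcal/mol reaction energy in electronic energy between the minima at the two ends of the path at M06-2X/def2-TZVP//B3LYP-D3(BJ)/def2-SVP in the gas phase.

What is each shift of the barrier against the geometry's own level? For the one level, in electronic energy in the gas phase, the change from B3LYP-D3(BJ)/def2-SVP to B3LYP/def2-SVP//B3LYP-D3(BJ)/def2-SVP moves the barrier, counted from the minimum at the reactant end of the path, by 0.3 kcal/mol, which counts as about the same. For the other, in electronic energy in the gas phase, the change from B3LYP-D3(BJ)/def2-SVP to M06-2X/def2-TZVP//B3LYP-D3(BJ)/def2-SVP raises the barrier, counted from the minimum at the reactant end of the path, by 6.0 kcal/mol.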